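In `N[O:8][C:5](=O)[NH:3][CH:4]=O` the nitrogen N3 carries one hydrogen and stands between two carbonyl carbons. On one side is the formyl carbon C4, which bears a hydrogen and a doubly bonded oxygen. On the other side is C5, which has a carbonyl oxygen of its own and is also bonded to O8. O8 in turn carries an amino group.

What has to happen to reach `O=[C:5]=[NH:3]` and `N[O:8][CH:4]=O`? The formyl group leaves N3 and ends up on O8. In terms of bonds, C4-O8 forms, N3-C4 breaks and C5-O8 breaks. The bond N3-C5, drawn single in the reactant, rises to a double bond in the fragment that keeps N3, C5 and the carbonyl oxygen of C5.

What shape does the saddle point take? The reacting atoms N3, C4, O8 and C5 form a ring of four atoms there. The saddle point and the minima on both sides of it were optimised at B3LYP-D3(BJ)/def2-SVP in the gas phase; every other level is a single point on those structures.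

How is the height of this step counted? By the convention used from here on, barriers are counted from the minimum at the reactant end of the path; unless something else is named they are given in electronic energy, in the gas phase, at B3LYP-D3(BJ)/def2-SVP.

How does the barrier respond when the dispersion term is left out? The calculation gives a direct statement: at B3LYP-D3(BJ)/def2-SVP, in electronic energy, the D3(BJ) dispersion term moves the barrier, counted from the minimum at the reactant end of the path, by 0.7 kcal/mol, which counts as about the same.

What does the change to the other level do to the barrier? According to the calculation, set against B3LYP-D3(BJ)/def2-SVP, M06-2X/def2-TZVP//B3LYP-D3(BJ)/def2-SVP raises the barrier, counted from the minimum at the reactant end of the path, by 2.4 kcal/mol, both in electronic energy in the gas phase.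

How high, then, is the barrier at each of the three levels? The calculation gives these values: keeping the structures of the saddle point and of the minima on both sides as B3LYP-D3(BJ)/def2-SVP gave them, the barrier in electronic energy above the minimum at the reactant end of the path in the gas phase is 56.0 kcal/mol at B3LYP-D3(BJ)/def2-SVP, 56.7 kcal/mol at B3LYP/def2-SVP and 58.4 kcal/mol at M06-2X/def2-TZVP.

Where does the product end of the path lie relative to the reactant end? At the geometry's own level the calculation gives a reaction energy in electronic energy between the minima at the two ends of the path at B3LYP-D3(BJ)/def2-SVP in the gas phase that comes to 13.3 kcal/mol. With the dispersion term left out it gives a reaction energy in electronic energy between the minima at the two ends of the path at B3LYP/def2-SVP//B3LYP-D3(BJ)/def2-SVP in the gas phase that comes to 13.0 kcal/mol. For the remaining level it gives a reaction energy in electronic energy between the minima at the two ends of the path at M06-2X/def2-TZVP//B3LYP-D3(BJ)/def2-SVP in the gas phase that comes to 12.9 kcal/mol.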